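How high is the barrier of the step below, and how does that number move with the kind of energy, the level and the medium?

In the reaction `C=C[N:2]=[N+:1]=[N-:6].CCO[CH:9]=[C:8](C)C>>C=C[N:2]1[N:1]=[N:6][C@@H:9](OCC)[C:8]1(C)C`, N2 of the azide carries the vinyl group, N6 is the terminal nitrogen, C9 carries the ethoxy group and C8 carries two methyl groups. N2-C8 forms and N6-C9 forms. C8-C9 drops to a single bond, and N2-N1 drops to a single bond. The product holds a ring of five atoms. As drawn, from left to right, this step is a 1,3-dipolar cycloaddition of an azide to an alkene.

The forecaster reasoned that the ethoxy group on C9 would push electron density onto C8 and, mistakenly, that N2 would be the electron-poorer azide site; the substituted N2 is in fact the nucleophilic end, and the terminal N6 the electrophilic one. It thought the vinyl group on N2 would help the alkene partner. From that mistaken ranking of the azide's ends, the forecaster took the polarity to be matched, and it judged that this would trim the barrier and that the methyl groups on C8 would add some back. For the reaction energy, the forecaster reasoned that trading two pi bonds for two sigma bonds would favour the product side. It expected the weak nitrogen-nitrogen single bond and the quaternary carbon to reduce that gain.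

What follows is electronic energy at ωB97M-V/def2-TZVP on geometries from B3LYP-D3(BJ)/def2-SVP in the gas phase, with each barrier counted from the separated molecules, wherever nothing else is named. The calculation finds a barrier that comes to 22.4 kcal/mol in electronic energy above the separated molecules at ωB97M-V/def2-TZVP//B3LYP-D3(BJ)/def2-SVP in the gas phase. The blind forecast of 20.0 kcal/mol for the barrier in electronic energy above the separated molecules at ωB97M-V/def2-TZVP//B3LYP-D3(BJ)/def2-SVP in the gas phase proved 2.4 kcal/mol too low.

Zero-point energy comes in next, and the step then shows a barrier that comes to 23.2 kcal/mol in electronic energy with zero-point energy above the separated molecules at ωB97M-V/def2-TZVP//B3LYP-D3(BJ)/def2-SVP in the gas phase. The enthalpy of activation is the difference in enthalpy between the saddle point and the separated reactants, with zero-point and thermal energy added to the electronic energy. For that quantity the step has a barrier that comes to 22.8 kcal/mol in enthalpy above the separated molecules at ωB97M-V/def2-TZVP//B3LYP-D3(BJ)/def2-SVP in the gas phase. Free energy brings a barrier that comes to 35.8 kcal/mol in free energy (harmonic, 1 atm) above the separated molecules at ωB97M-V/def2-TZVP//B3LYP-D3(BJ)/def2-SVP in the gas phase. The treatment of the low modes brings a barrier that comes to 36.6 kcal/mol in free energy (low modes after Grimme, 1 atm) above the separated molecules at ωB97M-V/def2-TZVP//B3LYP-D3(BJ)/def2-SVP in the gas phase. The other standard state gives a barrier that comes to 33.9 kcal/mol in free energy (harmonic, 1 M) above the separated molecules at ωB97M-V/def2-TZVP//B3LYP-D3(BJ)/def2-SVP in the gas phase and a barrier that comes to 34.7 kcal/mol in free energy (low modes after Grimme, 1 M) above the separated molecules at ωB97M-V/def2-TZVP//B3LYP-D3(BJ)/def2-SVP in the gas phase.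

Across levels, the barrier in electronic energy above the separated molecules in the gas phase, always with the saddle point and the minima on both sides as optimised at B3LYP-D3(BJ)/def2-SVP, comes to 14.9 kcal/mol at B3LYP-D3(BJ)/def2-SVP, 14.1 kcal/mol at B3LYP-D3(BJ)/6-31G(d), 20.8 kcal/mol at ωB97X-D/6-311+G(d,p), 20.0 kcal/mol at ωB97X-D/def2-SVP and 22.4 kcal/mol at ωB97M-V/def2-TZVP. Set against the level of the geometries, from B3LYP-D3(BJ)/def2-SVP to B3LYP-D3(BJ)/6-31G(d)//B3LYP-D3(BJ)/def2-SVP the barrier, counted from the separated molecules, moves by 0.8 kcal/mol: the two values count as about the same; both barriers are in electronic energy in the gas phase. In the same comparison, from B3LYP-D3(BJ)/def2-SVP to ωB97X-D/def2-SVP//B3LYP-D3(BJ)/def2-SVP the barrier, counted from the separated molecules, rises by 5.1 kcal/mol; both barriers are in electronic energy in the gas phase. Likewise, from B3LYP-D3(BJ)/def2-SVP to ωB97X-D/6-311+G(d,p)//B3LYP-D3(BJ)/def2-SVP the barrier, counted from the separated molecules, rises by 5.9 kcal/mol; both barriers are in electronic energy in the gas phase.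

Solvent comes last, and for acetonitrile going from the gas phase to a conductor-like polarizable continuum model of acetonitrile at B3LYP-D3(BJ)/def2-SVP, in electronic energy, moves the barrier, counted from the separated molecules, by 0.8 kcal/mol: the two values count as about the same. Equally, going from the gas phase to the SMD (solvation model based on density) continuum model of acetonitrile at B3LYP-D3(BJ)/def2-SVP, in electronic energy, moves the barrier, counted from the separated molecules, by 0.7 kcal/mol: the two values count as about the same. For toluene, going from the gas phase to a conductor-like polarizable continuum model of toluene at B3LYP-D3(BJ)/def2-SVP, in electronic energy, moves the barrier, counted from the separated molecules, by 0.5 kcal/mol: the two values count as about the same. Finally, going from the gas phase to the SMD (solvation model based on density) continuum model of toluene at B3LYP-D3(BJ)/def2-SVP, in electronic energy, moves the barrier, counted from the separated molecules, by 0.9 kcal/mol: the two values count as about the same.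

The path ends with a -25.9 kcal/mol reaction energy in electronic energy between the minima at the two ends of the path at ωB97M-V/def2-TZVP//B3LYP-D3(BJ)/def2-SVP in the gas phase. The two sides give a -31.9 kcal/mol reaction energy in electronic energy between the separate, relaxed molecules of the two sides at ωB97M-V/def2-TZVP//B3LYP-D3(BJ)/def2-SVP in the gas phase. The calculation also has a -20.3 kcal/mol reaction energy in electronic energy between the minima at the two ends of the path at B3LYP-D3(BJ)/def2-SVP in the gas phase. The blind forecast of -24.0 kcal/mol for the reaction energy in electronic energy between the separate, relaxed molecules of the two sides at ωB97M-V/def2-TZVP//B3LYP-D3(BJ)/def2-SVP in the gas phase proved 7.9 kcal/mol too high.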